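What sits at the reacting atoms of this azide and this alkene, and which bonds does the step change?

Take the groups on those atoms from the reaction as drawn: `O=S(=O)(c1ccccc1)[N:9]=[N+:5]=[N-:6].N#CC[CH:8]=[CH2:2]>>N#CC[C@H:8]1[N:9](S(=O)(=O)c2ccccc2)[N:5]=[N:6][CH2:2]1`.

As drawn, from left to right, this step is a 1,3-dipolar cycloaddition of an azide to an alkene.

The azide is benzenesulfonyl azide, with a chain of three nitrogens, N9, N5 and N6. N9 is the end of the chain attached to the sulfur of the sulfonyl group, and that sulfur carries two oxygens and a phenyl ring. N5, the middle nitrogen, bears the formal positive charge, and N6, the open end of the chain, bears the formal negative charge. The alkene has its double bond between C8 and C2. C2 is a methylene end, with two hydrogens and no other group. C8 has one hydrogen and a cyanomethyl group, whose methylene carbon stands between C8 and the cyano group.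

Two bonds form: N9-C8 and N6-C2. The azide end that carries the sulfonyl group joins the alkene carbon that carries the cyanomethyl group, and the open end N6 joins the methylene end. C8-C2 drops to a single bond, and N9-N5 drops to a single bond. The product is a ring of five atoms with no formal charges, and N9 in it is bonded to C8, N5 and the sulfur. C8 is a stereocentre in the product, drawn with one configuration.

Every structure stays as optimised in the gas phase; a solvent model changes the energy alone; as its zero a barrier has the separated molecules; all barriers rest on electronic energies from B3LYP-D3(BJ)/def2-SVP. The barrier of this step is 12.0 kcal/mol in a conductor-like polarizable continuum model of acetonitrile, 10.3 kcal/mol in the SMD (solvation model based on density) continuum model of acetonitrile, a shift of -1.7 kcal/mol with the change of model. Taking the 647 counted steps of the class together, the same change of model shifts the barrier by -1.4 kcal/mol in the median, and by -1.7 kcal/mol to -1.0 kcal/mol in eight of ten; this step is one of the counted; it lies at the lower edge of that span. Should a further step of the class come up, take 1.4 kcal/mol off the value in the conductor-like model of acetonitrile, and the result estimates that step's barrier in the SMD model of acetonitrile, plus or minus 0.4 kcal/mol (so far does the span reach from its median); that margin is on the change of model alone. With this step's own numbers the rule reads 12.0 kcal/mol less 1.4 kcal/mol, or 10.6 kcal/mol; in the SMD model of acetonitrile the calculation finds 10.3 kcal/mol; the gap, 0.3 kcal/mol, lies inside the margin; with nothing taken off the gap would be 1.7 kcal/mol. On the same geometries the more reliable ωB97M-V/def2-TZVP puts this step's gas-phase barrier 7.9 kcal/mol higher than B3LYP-D3(BJ)/def2-SVP does.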